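Which bonds have to be made and which broken, by their atom labels, in `C[Si](C)(C)[CH:9]=[N+:2]=[N-:7].CS[CH:3]=[CH2:6]>>CS[C@@H:3]1[N:7]=[N:2][C@@H:9]([Si](C)(C)C)[CH2:6]1`?

As drawn, from left to right, this step is a 1,3-dipolar cycloaddition of a diazo compound to an alkene.

Two bonds form: C9-C6 and N7-C3. The drawing marks no pair of atoms that comes apart. C9-N2 drops to a single bond, and C6-C3 drops to a single bond.

What are the two molecules on the left? The first is trimethylsilyldiazomethane, built on the chain C9, N2, N7, with a formal positive charge on N2 and a formal negative charge on N7. C9 carries one hydrogen and the trimethylsilyl group. The second is methyl vinyl sulfide. Its C3 carries one hydrogen and the methylthio group, and its C6 is the methylene end of the alkene.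

What stands on the right? One molecule, with a ring of five atoms: C3, N7, N2, C9 and C6. N2 and N7 are doubly bonded within the ring, and neither carries a formal charge. C6 is now a methylene group between C3 and C9. C3 and C9 are both stereocentres as drawn.

Only the level of the energy changes: the geometries are those of B3LYP-D3(BJ)/def2-SVP; each reaction energy is taken between the separate, relaxed molecules of the two sides; the energies are electronic, in the gas phase.

This step's reaction energy is -28.4 kcal/mol at B3LYP-D3(BJ)/def2-SVP and -32.9 kcal/mol at ωB97M-V/def2-TZVP; the shift is -4.5 kcal/mol.

Within the class, over 719 counted steps, the shift has a median of -5.9 kcal/mol, eight of ten from -7.4 kcal/mol to -4.4 kcal/mol; this step, one of those counted, lies inside that span.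

On a further step of the class, the class's rule gives its reaction energy at ωB97M-V/def2-TZVP as the one at B3LYP-D3(BJ)/def2-SVP less 5.9 kcal/mol, allowing 1.5 kcal/mol, as far as that span reaches from the median; such a margin covers the move from one level to the other and says nothing of the error left at the second.

Applied to this step, the rule turns -28.4 kcal/mol into -34.3 kcal/mol (less 5.9 kcal/mol); at ωB97M-V/def2-TZVP the calculation gives -32.9 kcal/mol, a gap of 1.4 kcal/mol, inside the margin.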